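Which bonds have to be made and broken in `C[C@@H:8]1[S:6][CH:3]=[C:4]1c1ccccc1>>C/[CH:8]=[C:4](\c1ccccc1)[CH:3]=[S:6]`? As drawn, from left to right, this step is a four-electron ring opening of a 2H-thiete. Look at the ring of the reactant: you have four atoms, S6, C3, C4 and C8, with C3-C4 drawn as its double bond. What sits on them? C3 bears one hydrogen, C4 the phenyl group, and C8, the stereocentre, one hydrogen and a methyl group; S6 bears nothing beyond its two ring bonds. One sigma bond breaks: S6-C8 is lost, and the ring opens to a chain. Does a link appear between atoms that were apart? None does: what is made here are second bonds between atoms already joined. C4-C8 rises to a double bond, and as drawn its methyl group stands cis to the phenyl group on C4. S6-C3 rises to a double bond, which gives the chain a thiocarbonyl end. C3-C4 drops to a single bond. The geometries come from B3LYP-D3(BJ)/def2-SVP; the barriers, electronic energies in the gas phase, count from the reactant at its lowest located minimum. From B3LYP-D3(BJ)/def2-SVP to ωB97M-V/def2-TZVP this step's barrier goes from 22.4 kcal/mol to 27.9 kcal/mol: by +5.5 kcal/mol. In its class 106 steps are computed alike, median move +6.3 kcal/mol; eight of ten of those steps lie between +5.5 kcal/mol and +7.8 kcal/mol: this step lies at the lower edge of that span. For a next step computed alike expect the barrier at ωB97M-V/def2-TZVP within 1.5 kcal/mol of its barrier at B3LYP-D3(BJ)/def2-SVP plus the class's median: in the class itself that held for eight of ten or more of the steps. The bare distance between this step's two barriers is 5.5 kcal/mol; the class's median added gives a sum of 28.7 kcal/mol, 0.8 kcal/mol away: within the allowance. This step belongs to the 106 steps counted.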